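Put yourself in the forecaster's seat, with only `[H]/N=[CH:7]/[N:8]=[C:1](\[CH3:3])C=O` and its two products in front of you. The forecaster thought at once of a loss of molecular hydrogen across a conjugated chain. Where do the two hydrogens sit? H7 is bonded to C7, and H3 is one of the hydrogens on the methyl carbon C3. Between these two carbons runs the chain C7, N8, C1, C3, and C1 also carries the aldehyde group. Count the reacting atoms round and you find a ring of six: H7, C7, N8, C1, C3, H3. As drawn, C3-H3 breaks, C7-H7 breaks, and H7-H3 forms. What remains is `C=C(C=O)N=C=N`, and beside it `[H][H]`.

How high would you set the climb from that alone? The forecaster reasoned that two strong bonds to hydrogen would have to stretch before the new bond between the hydrogens could pay anything back. It reasoned that bringing the two hydrogens within reach of each other inside a six-atom loop would cost energy as well. The forecaster thought the aldehyde group might help somewhat through conjugation with the developing double bond. It expected the cumulated product to be poorer in energy terms than the starting chain, so that the barrier should be pushed up further. From all this it guessed a barrier of the kind it associated with hydrogen eliminations from dihydro rings, raised a little.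

And the geometry at the top? The forecaster expected both bonds to hydrogen to be considerably stretched. It reasoned that the methyl carbon would undergo the greater structural change, so it guessed that C3-H3 would be the more stretched of the two. As to position, the forecaster judged that the saddle point would be central.

Now to the calculation, beginning with the geometry. At the start the calculation gives C3-H3 measuring 1.10 Å at the reactant end of the path and C7-H7 measuring 1.11 Å. At the saddle point it gives 0.94 Å for H7-H3 and 1.57 Å for C3-H3 and 1.56 Å for C7-H7 at the transition state. You can set the two breaking bonds side by side: C3-H3 at the transition state, 1.57 Å, and C7-H7, 1.56 Å, are about the same. The stationary point has a single imaginary frequency of 1175i cm-1.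

How far has each bond come? A word on terms: by bond order is meant the Wiberg bond order in the IAO basis, by charge the IAO charge, at B3LYP-D3(BJ)/def2-SVP. On that scale the calculation finds that C3-H3 has made 64% of its change in bond order at the transition state, and that C7-H7 has made 63% of its change in bond order. For the new bond, H7-H3 has made 53% of its change in bond order. The calculation adds that on average the three forming and breaking bonds stand at 60% of their change in bond order. The skeleton takes part too, and the calculation gives C3-C1 with a bond order of 1.42, C1-N8 with a bond order of 1.35 and C7-N8 with a bond order of 1.53. On the course of events, along the path the bonds change in one stage, and along the path C3-H3 and C7-H7 change together.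

What about the two hydrogens themselves, do they carry charge as they meet? The calculation gives a charge of 0.08 e on H3 at the transition state and a charge of -0.01 e on H7.

Now you need energies, and a convention for them: what follows is electronic energy at ωB97M-V/def2-TZVP on geometries from B3LYP-D3(BJ)/def2-SVP in the gas phase wherever nothing else is named, with each barrier counted from the minimum at the reactant end of the path. The calculation gives a barrier of 63.5 kcal/mol in electronic energy above the minimum at the reactant end of the path at ωB97M-V/def2-TZVP//B3LYP-D3(BJ)/def2-SVP in the gas phase. Across the step it gives a reaction energy of 31.6 kcal/mol in electronic energy between the minima at the two ends of the path at ωB97M-V/def2-TZVP//B3LYP-D3(BJ)/def2-SVP in the gas phase.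

That leaves the guesses, one at a time. On the height of the climb, the blind forecast of 70.0 kcal/mol for the barrier in electronic energy above the minimum at the reactant end of the path at ωB97M-V/def2-TZVP//B3LYP-D3(BJ)/def2-SVP in the gas phase came out 6.5 kcal/mol too high. On where the saddle point lies, the blind forecast that the transition state would be central holds: the saddle point is central. On the methyl hydrogen, the blind forecast of 1.55 Å for C3-H3 at the transition state came out 0.02 Å too short, which counts as a hit. On the hydrogen at C7, the forecast of 1.45 Å for C7-H7 came out 0.11 Å too short, which counts as a hit.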